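`O=[C:3]1[CH2:1]/[C:6](=C\OC(F)(F)F)[O:2]1>>O=[C:3]=[O:2].FC(F)(F)OC=[C:6]=[CH2:1]`

`O=[C:3]1[CH2:1]/[C:6](=C\c2ccccn2)[O:2]1>>O=[C:3]=[O:2].C(c1ccccn1)=[C:6]=[CH2:1]`

The two reactions shown share their class: either one, taken from left to right as drawn, is a loss of carbon dioxide from a 4-alkylidene beta-lactone to an allene.

The single change between the two reactions is one group: the trifluoromethoxy member carries a trifluoromethoxy group where the 2-pyridyl member carries a 2-pyridyl group, bound through the ring carbon beside the ring nitrogen. On the left-hand side of each reaction stands one molecule, with a four-membered ring of three carbons and one oxygen. In that ring, C3 bears the carbonyl oxygen and is bonded to C1 and O2, while C6 is bonded to C1 and O2 and bears an exocyclic double bond to an unlabelled carbon. On the right-hand side stand two molecules, carbon dioxide and an allene. In both reactions C1-C3 breaks and O2-C6 breaks, and the ring is gone. C1-C6 rises to a double bond, and C3-O2 rises to a double bond. C3 and O2 belong to the carbon dioxide; C1 is the methylene end of the allene and C6 its middle carbon. The changed group sits further off from these bonds: it is bound to the unlabelled carbon, and that carbon is next to C6. On the right-hand side the group holds that place, at the other end of the allene, and the carbon dioxide carries none of it.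

Both reaction energies are defined alike: the difference between the separate, relaxed molecules of the two sides, with the left-hand side subtracted; lower means more negative or less positive, and a lower member is named only where the two differ by more than 1.0 kcal/mol; at neither level is a structure relaxed again: reactants and products stand as optimised at B3LYP-D3(BJ)/def2-SVP; what is compared throughout is the electronic reaction energy in the gas phase. At B3LYP-D3(BJ)/def2-SVP the trifluoromethoxy member shows a reaction energy of 0.6 kcal/mol, the 2-pyridyl member one of 3.6 kcal/mol: the trifluoromethoxy member is lower in reaction energy by 3.0 kcal/mol. The reaction energies at ωB97M-V/def2-TZVP are 0.9 kcal/mol (the trifluoromethoxy member) and 3.2 kcal/mol (the 2-pyridyl member); the difference comes to 2.3 kcal/mol, and the lower value belongs to the trifluoromethoxy member. The 2-pyridyl member's reaction energy less the trifluoromethoxy member's equals the energy of an exchange on paper, in which the 2-pyridyl member's reaction runs forwards and the trifluoromethoxy member's backwards. From B3LYP-D3(BJ)/def2-SVP to ωB97M-V/def2-TZVP, +0.3 kcal/mol is the shift of the trifluoromethoxy member's reaction energy and -0.4 kcal/mol that of the 2-pyridyl member's: the difference goes from +3.0 kcal/mol to +2.3 kcal/mol, a change of 0.7 kcal/mol. Within the class (59 counted pairs from 50 reactions), the median sizes are 0.3 kcal/mol for the shift of a reaction energy and 0.4 kcal/mol for the change of a difference; in eight pairs out of ten the change stays at 1.0 kcal/mol or less; a lower member is named at B3LYP-D3(BJ)/def2-SVP in 34 pairs; at ωB97M-V/def2-TZVP that member stays lower in 30, gives way in none, and the call is too close in 4; this pair is one of the pairs counted for the class. For a pair of the class that was not counted, the difference at ωB97M-V/def2-TZVP can be put equal to the one at B3LYP-D3(BJ)/def2-SVP, a rule that is off by 1.0 kcal/mol or less eight times out of ten; in 30 of the 34 ranked pairs the lower member stays the same; here the difference is no steadier than a single reaction energy, whose median shift is 0.3 kcal/mol against 0.4 kcal/mol; what is measured is the change of level, not the error of either level. Held against that rule, this pair's difference changes by 0.7 kcal/mol, within the rule's 1.0 kcal/mol; and the trifluoromethoxy member keeps the lower reaction energy from B3LYP-D3(BJ)/def2-SVP to ωB97M-V/def2-TZVP.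

How often such an estimate holds was counted on some computed cases of the class; for further cases it may hold less often.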